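In `CCC(=O)[C:9](/[CH:2]=[CH:7]\[CH:1]=[CH2:8])=[C:4]=[O:10]>>CCC(=O)[C:9]1=[CH:2][CH:7]=[CH:1][CH2:8][C:4]1=[O:10]`, the bond to be made is C4-C8, no drawn bond is broken, and five further bonds change their drawn order. As drawn, from left to right, this step is a six-electron ring closure of a dienylketene to a cyclohexa-2,4-dienone.

The reactant `[CH2:8]=[CH:1]/[CH:7]=[CH:2]\[C:9](=[C:4]=[O:10])C(=O)CC` is an open chain with a ketene unit at one end: C9 is doubly bonded to C4, and C4 is doubly bonded to O10. Besides C4, C9 bears two carbon substituents. One is the propanoyl group, whose atoms stand on none of the bonds that change. The other is C2, where the rest of the chain begins. The chain holds the double bond C2-C7, the single bond C7-C1 and the double bond C1-C8, and C8 is a methylene end. C2, C7 and C1 each carry one hydrogen, C8 carries two, and C4 and C9 carry none. The double bond C2-C7 is drawn with C9 and C1 cis to each other. C4 and C8 are thus the two termini of the six-carbon sequence C4, C9, C2, C7, C1, C8.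

C4-C8 forms between the ketene carbon and the methylene end. C9-C2 rises to a double bond, and C7-C1 rises to a double bond. C4-C9, C2-C7 and C1-C8 each drop to a single bond. No hydrogen changes its atom.

The product `CCC(=O)[C:9]1=[CH:2][CH:7]=[CH:1][CH2:8][C:4]1=[O:10]` has a new six-membered carbon ring. In it C4 is a ketone carbon bearing O10, C9 bears the propanoyl group on a ring double bond to C2, and C8 is a ring methylene between C1 and C4.

Gas phase, electronic energies, barriers from the reactant at its lowest located minimum; the geometries come from B3LYP-D3(BJ)/def2-SVP. At M06-2X/def2-TZVP this step's barrier is 13.8 kcal/mol, at ωB97M-V/def2-TZVP 13.1 kcal/mol: a move by -0.7 kcal/mol. That move has a median of -0.7 kcal/mol in its class (63 steps computed alike) and runs from -1.1 kcal/mol to -0.5 kcal/mol in eight of ten: this step lies inside that span. For a next step of this class computed alike: add the class's median to the barrier at M06-2X/def2-TZVP and allow for 0.4 kcal/mol: so near the sum came to the barrier at ωB97M-V/def2-TZVP in eight of ten or more of these steps. For this step too the sum came within the allowance: 13.1 kcal/mol, 0.0 kcal/mol from its barrier at ωB97M-V/def2-TZVP.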